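Bonds to make and break, straight off the drawing `C/[N:3]=[C:4](\c1ccccc1Cl)[O:1][c:5]1ccccc1>>C[N:3]([C:4](c1ccccc1Cl)=[O:1])[c:5]1ccccc1`: C5-N3 forms and C5-O1 breaks. As drawn, from left to right, this step is a Chapman rearrangement.

Reactant: an imidate. Its central carbon C4 carries N3 through a double bond, O1 through a single bond, and a benzene ring with a chlorine on the ring carbon next to the point of attachment. N3 has two neighbours, C4 and a methyl group. O1 links C4 to C5, and C5 belongs to an unsubstituted phenyl group, with a hydrogen on each of the two ring carbons flanking it. Reading along the chain, the order is N3, C4, O1, C5, which puts N3 and C5 three bonds apart in the reactant.

Product: an amide. C5 passes from O1 to N3, and N3 ends up with three carbon neighbours: the methyl carbon, C4 and C5. O1 ends up bonded to C4 alone. O1-C4 rises to a double bond, and C4-N3 drops to a single bond. The two molecules are isomers, with no atom gained or lost and no formal charge on either side.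

A barrier is counted from the reactant at its lowest located minimum; the structures are the gas-phase ones throughout, and a solvent model is laid on them in single-point calculations; one level serves throughout, B3LYP-D3(BJ)/def2-SVP, and the energies are electronic. In the gas phase this step's barrier is 40.9 kcal/mol; in a conductor-like polarizable continuum model of toluene it is 40.3 kcal/mol; the shift with the change of medium is -0.6 kcal/mol. Across the 151 steps counted in this class, the shifts centre on a median of -1.1 kcal/mol, with eight of ten inside -1.9 kcal/mol to -0.6 kcal/mol; this step, itself counted, lies at the upper edge of that span. Where a further step of this class comes in, its barrier in the gas phase less 1.1 kcal/mol stands for the one in the conductor-like model of toluene, the margin being 0.8 kcal/mol, the farthest that the span runs from its median; the margin tells how well the one medium's barrier can stand in for the other's, nothing on the continuum model's accuracy; more than half of the median shift is margin here (0.8 kcal/mol of 1.1 kcal/mol): the direction carries to a further step, the size much less so. With this step's own numbers the rule reads 40.9 kcal/mol less 1.1 kcal/mol, or 39.8 kcal/mol; the barrier computed in the conductor-like model of toluene is 40.3 kcal/mol, so that 0.5 kcal/mol lies between the two, inside the margin; with nothing taken off the gap would be 0.6 kcal/mol.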